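The first thought on seeing `COC(=O)[C:2]1=[CH:8][CH:1]=[CH:4]C1.FC(F)C[CH:7]=[O:5]>>COC(=O)[C@:2]12C[C@H:4]([CH:1]=[CH:8]1)[O:5][C@H:7]2CC(F)F` goes to the ester group. The step drawn here, read from left to right, is a hetero-Diels-Alder reaction of a diene with a heterodienophile. Partner A is `COC(=O)[C:2]1=[CH:8][CH:1]=[CH:4]C1`, which bears C1, C2, C4 and C8, and partner B is `[O:5]=[CH:7]CC(F)F`, which bears O5 and C7.

As drawn, the ester group sits on C2, the diene terminus that binds the carbonyl carbon C7. The ring methylene joins C2 to the other terminus, C4, which binds the carbonyl oxygen O5. C2-C7 and C4-O5 are the two new bonds, and C2 becomes a quaternary carbon in a bridged product. C8-C1 rises to a double bond, while C2-C8, C1-C4 and C7-O5 each drop to a single bond. The path treated here is exo, and at its transition state the reacting atoms form a ring of six atoms.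

The forecaster reasoned that the ester group would draw electron density out of the diene and would obstruct the approach of C7 toward C2. The forecaster reasoned that the difluoromethyl group would pull density from the carbonyl group, leaving C7 more electrophilic and O5 a poorer nucleophile. The forecaster mistakenly judged the pairing of C7 with the ester-bearing terminus and of O5 with the unsubstituted terminus to be electronically mismatched, though in fact the ester makes C4 the electrophilic end of the diene, a match for the nucleophilic O5. On the forecaster's premise, little polar acceleration should result from such a pairing. The barrier should then be that of an uncatalysed addition of an aldehyde to a cyclic diene. The cost of building a quaternary carbon beside the ester should raise it somewhat. The forecaster judged the electronic bias weak and expected only a mild imbalance between the two new bonds. The forecaster expected C2-C7 to lag a little at the new quaternary carbon. The forecaster reasoned that C4-O5 should be the shorter partial bond because of its shorter length in the product and its site away from the ester. The forecaster concluded that the transition state should lie central between the two ends of the path.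

The setting, unless another is named: electronic energy, M06-2X/def2-TZVP//B3LYP-D3(BJ)/def2-SVP, the gas phase, with a barrier measured from the separated molecules. Charges are IAO charges and bond orders are Wiberg bond orders in the IAO basis, at B3LYP-D3(BJ)/def2-SVP.

Between the frontier orbitals of the two partners, the gap from the HOMO of partner B to the LUMO of partner A at B3LYP-D3(BJ)/def2-SVP, 5.7 eV, is larger than the gap from the HOMO of partner A to the LUMO of partner B at B3LYP-D3(BJ)/def2-SVP, 5.3 eV. At the transition state, partner A has given up 0.19 e of charge at the transition state, and partner B has taken up 0.19 e of charge at the transition state. Reaching the transition-state shape costs each partner energy, and the electronic distortion energy of partner A at B3LYP-D3(BJ)/def2-SVP in the gas phase, 25.7 kcal/mol, is larger than that of partner B, 16.9 kcal/mol. The 25.7 kcal/mol of electronic energy to distort partner A, the 16.9 kcal/mol of electronic energy to distort partner B and the electronic interaction energy of -26.2 kcal/mol between them add up to the barrier of 16.4 kcal/mol in electronic energy above the separated molecules at B3LYP-D3(BJ)/def2-SVP in the gas phase. The height of the step comes out as a 21.1 kcal/mol barrier above the separated molecules, in electronic energy at M06-2X/def2-TZVP//B3LYP-D3(BJ)/def2-SVP in the gas phase. The blind forecast of 20.0 kcal/mol for the barrier in electronic energy above the separated molecules at M06-2X/def2-TZVP//B3LYP-D3(BJ)/def2-SVP in the gas phase was 1.1 kcal/mol too low, which counts as a hit. Beyond the saddle point lies the bridged product, with a reaction energy of -8.3 kcal/mol between the separate, relaxed molecules of the two sides, in electronic energy at M06-2X/def2-TZVP//B3LYP-D3(BJ)/def2-SVP in the gas phase.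

The transition state carries a single imaginary frequency of 540i cm-1. C2-C7 makes up 52% of the stretching of the two forming bonds in the imaginary mode, and C4-O5 makes up 48% of the stretching of the two forming bonds in the imaginary mode. The new carbon-carbon bond has a C2-C7 distance of 1.59 Å at the product end of the path, and the saddle point shows a C2-C7 distance of 2.08 Å at the transition state. The forecast of 2.15 Å for C2-C7 was 0.07 Å too long, which counts as a hit. The new carbon-oxygen bond comes next, with a C4-O5 distance of 1.45 Å at the product end of the path and then, at the saddle point, a C4-O5 distance of 1.91 Å at the transition state. The forecast of 2.05 Å for C4-O5 was 0.14 Å too long, which counts as a hit.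

How far have the bonds come at this point? The structure has a bond order of 0.46 for C2-C7 and a bond order of 0.43 for C4-O5. Within the diene unit stand a bond order of 1.55 for C8-C1, a bond order of 1.26 for C2-C8 and a bond order of 1.31 for C1-C4. The carbonyl bond of partner B has a bond order of 1.37 for C7-O5. C2-C7 has made 50% of its change in bond order, and C4-O5 has made 47% of its change in bond order. The path runs in one stage, and along the path C2-C7 and C4-O5 change together. The blind forecast that the transition state would be central holds: the saddle point is central.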